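`CCCC[S:3]C.C=C[CH2:4][Cl:1]`

Start with the drawing. In the sulfide, S3 carries a butyl group and a methyl group. In the other molecule, C4 carries the chlorine Cl1 and two hydrogens, and it sits right next to a carbon-carbon double bond. Written out, the reaction is `CCCC[S:3]C.C=C[CH2:4][Cl:1]>>C=C[CH2:4][S@@+:3](C)CCCC.[Cl-:1]`. As drawn, from left to right, this step is a bimolecular alkylation of a sulfide by an alkyl halide to a sulfonium salt. S3-C4 forms and C4-Cl1 breaks in the same step, and the two neutral molecules on the left become a positively charged sulfur with three carbon groups and a chloride anion on the right.

The forecaster reasoned that sulfur would attack C4 from the side opposite the chlorine. The forecaster judged the sulfide a moderate, soft nucleophile. It expected the double bond next to C4 to spread the partial charges at the transition state and to ease the climb compared with a saturated chloride. Chloride should be a good leaving group. The polar medium would also favour the strongly dipolar transition state over the neutral starting molecules. The forecaster concluded that these features would pull the barrier down.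

For the balance of the step, the forecaster pictured two neutral molecules turning into two ions. It reasoned that solvation of the ions would pay back a share of that cost. The forecaster thought the new sulfur-carbon bond would be a weak one. It expected the products to end above the separated reactants.

Now the energies. Unless something else is named, an energy here is an electronic energy at ωB97M-V/def2-TZVP on geometries from B3LYP-D3(BJ)/ma-def2-SVP (with p functions on hydrogen) in a conductor-like polarizable continuum model of acetonitrile, and a barrier is counted from the separated molecules; the geometries were optimised in that medium too. For the top of this one step the calculation finds a barrier in electronic energy above the separated molecules at ωB97M-V/def2-TZVP//B3LYP-D3(BJ)/ma-def2-SVP (with p functions on hydrogen) in a conductor-like polarizable continuum model of acetonitrile that comes to 17.7 kcal/mol. The blind forecast of 22.0 kcal/mol for the barrier in electronic energy above the separated molecules at ωB97M-V/def2-TZVP//B3LYP-D3(BJ)/ma-def2-SVP (with p functions on hydrogen) in a conductor-like polarizable continuum model of acetonitrile was 4.3 kcal/mol too high.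

The same saddle point can be quoted in several ways, and it pays to know which one is on the page. Next comes a barrier in electronic energy with zero-point energy above the separated molecules at ωB97M-V/def2-TZVP//B3LYP-D3(BJ)/ma-def2-SVP (with p functions on hydrogen) in a conductor-like polarizable continuum model of acetonitrile that comes to 17.8 kcal/mol. Enthalpy brings a barrier in enthalpy above the separated molecules at ωB97M-V/def2-TZVP//B3LYP-D3(BJ)/ma-def2-SVP (with p functions on hydrogen) in a conductor-like polarizable continuum model of acetonitrile that comes to 18.1 kcal/mol. The free energy of activation is the difference in free energy between the saddle point and the starting molecules, the quantity that fixes the rate constant of the step. With all modes taken as harmonic, the calculation reaches a barrier in free energy (harmonic, 1 atm) above the separated molecules at ωB97M-V/def2-TZVP//B3LYP-D3(BJ)/ma-def2-SVP (with p functions on hydrogen) in a conductor-like polarizable continuum model of acetonitrile that comes to 28.5 kcal/mol. Going from electronic energy to free energy (harmonic, 1 atm) at B3LYP-D3(BJ)/ma-def2-SVP (with p functions on hydrogen) in a conductor-like polarizable continuum model of acetonitrile raises the barrier, counted from the separated molecules, by 10.8 kcal/mol. Handling the low modes after Grimme yields a barrier in free energy (low modes after Grimme, 1 atm) above the separated molecules at ωB97M-V/def2-TZVP//B3LYP-D3(BJ)/ma-def2-SVP (with p functions on hydrogen) in a conductor-like polarizable continuum model of acetonitrile that comes to 29.7 kcal/mol. On the molar standard state, the harmonic figure becomes a barrier in free energy (harmonic, 1 M) above the separated molecules at ωB97M-V/def2-TZVP//B3LYP-D3(BJ)/ma-def2-SVP (with p functions on hydrogen) in a conductor-like polarizable continuum model of acetonitrile that comes to 26.6 kcal/mol. The low-mode figure on that standard state is a barrier in free energy (low modes after Grimme, 1 M) above the separated molecules at ωB97M-V/def2-TZVP//B3LYP-D3(BJ)/ma-def2-SVP (with p functions on hydrogen) in a conductor-like polarizable continuum model of acetonitrile that comes to 27.8 kcal/mol.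

Now to the method, with the structures left alone. With the saddle point and the minima on both sides kept as optimised at B3LYP-D3(BJ)/ma-def2-SVP (with p functions on hydrogen), the barrier in electronic energy above the separated molecules in a conductor-like polarizable continuum model of acetonitrile comes to 6.9 kcal/mol at B3LYP-D3(BJ)/ma-def2-SVP (with p functions on hydrogen), 9.6 kcal/mol at B3LYP-D3(BJ)/def2-TZVP, 18.3 kcal/mol at M06-2X/def2-TZVP and 17.7 kcal/mol at ωB97M-V/def2-TZVP.

That leaves the question of where the step leads. The path ends with a -7.2 kcal/mol reaction energy in electronic energy between the minima at the two ends of the path at ωB97M-V/def2-TZVP//B3LYP-D3(BJ)/ma-def2-SVP (with p functions on hydrogen) in a conductor-like polarizable continuum model of acetonitrile. The same two ends carry a -10.9 kcal/mol reaction energy in electronic energy between the minima at the two ends of the path at B3LYP-D3(BJ)/ma-def2-SVP (with p functions on hydrogen) in a conductor-like polarizable continuum model of acetonitrile. The calculation also holds a -2.1 kcal/mol reaction energy in electronic energy between the separate, relaxed molecules of the two sides at ωB97M-V/def2-TZVP//B3LYP-D3(BJ)/ma-def2-SVP (with p functions on hydrogen) in a conductor-like polarizable continuum model of acetonitrile. The blind forecast of 5.0 kcal/mol for the reaction energy in electronic energy between the separate, relaxed molecules of the two sides at ωB97M-V/def2-TZVP//B3LYP-D3(BJ)/ma-def2-SVP (with p functions on hydrogen) in a conductor-like polarizable continuum model of acetonitrile was 7.1 kcal/mol too high.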